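`C=C[N:1]=[N+:5]=[N-:6].CCC/[CH:7]=[CH:3]\C`

Bonds to make: N1-C3 and N6-C7, in `C=C[N:1]=[N+:5]=[N-:6].CCC/[CH:7]=[CH:3]\C>>C=C[N:1]1[N:5]=[N:6][C@@H:7](CCC)[C@H:3]1C`. Nothing drawn here breaks outright. N1-N5 drops to a single bond. C3-C7 drops to a single bond. N5-N6 is drawn double on both sides of the arrow.

The step drawn here, read from left to right, is a 1,3-dipolar cycloaddition of an azide to an alkene.

Who is who, for when I reread this. In the azide `C=C[N:1]=[N+:5]=[N-:6]`, N1 is the nitrogen carrying the vinyl group, N5 is the middle nitrogen with the formal positive charge, and N6 is the terminal nitrogen with the formal negative charge. In the alkene `C/[CH:3]=[CH:7]\CCC`, C3 carries the methyl group and C7 carries the propyl chain. In the product `C=C[N:1]1[N:5]=[N:6][C@@H:7](CCC)[C@H:3]1C`, N1 is bonded to C3 and N5, N6 is bonded to N5 and C7, and C3 and C7 are bonded to each other. The methyl group stays on C3 and the propyl chain stays on C7. The vinyl group stays on N1, its two carbons double-bonded to each other on both sides of the arrow. The ring runs N1, N5, N6, C7, C3 and back to N1. The product ring has five atoms, three nitrogens and two carbons. The product drawing carries no formal charges.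

Conventions for the numbers: unless something else is named, an energy here is an electronic energy at B3LYP-D3(BJ)/def2-SVP in the gas phase and a barrier is counted from the complex of the two partners. Also, the bond orders are of Wiberg's kind, in the IAO basis and the charges are IAO charges.

Along the path, the atoms to watch are N1, C3, N6 and C7. Once 3% of the stretch of the path in which the bonds change lies behind, the electronic energy at B3LYP-D3(BJ)/def2-SVP in the gas phase has come to 10.7 kcal/mol above the complex of the two partners; N1-C3 measures 2.55 Å (bond order 0.06), N6-C7 measures 2.59 Å (0.06).

Where does the transition state lie? The transition state lies at 43% of the stretch of the path in which the bonds change.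

How high is that saddle point? The calculation finds a barrier that comes to 18.3 kcal/mol above the complex of the two partners, in electronic energy at B3LYP-D3(BJ)/def2-SVP in the gas phase. Beside it stands a barrier that comes to 23.9 kcal/mol above the complex of the two partners, in electronic energy at ωB97M-V/def2-TZVP//B3LYP-D3(BJ)/def2-SVP in the gas phase.

How far have the two forming bonds come at that saddle point? At the transition state the two forming bonds stand, on average, at 34% of their change in bond order; under 40% counts as early and over 60% as late, so it is early; the per cent of the stretch measures something else, the place on the way. The path runs in one stage.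

Back to N1-C3 and N6-C7. Once 96% of the stretch of the path in which the bonds change lies behind, the electronic energy at B3LYP-D3(BJ)/def2-SVP in the gas phase has come to 10.6 kcal/mol below the complex of the two partners; N1-C3 measures 1.66 Å (bond order 0.85), N6-C7 measures 1.55 Å (0.93).

The point at 96% of that stretch is not the path's end: its energy stands 13.0 kcal/mol above the minimum at the product end of the path. The step as a whole has a reaction energy that comes to -23.6 kcal/mol between the minima at the two ends of the path, in electronic energy at B3LYP-D3(BJ)/def2-SVP in the gas phase.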